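Student: How far have the two new bonds come by the time this pair reaches its transition state?

Tutor: Let us begin with the drawing and read it slowly: `c1ccc([N-:1][N+:4]#[C:9]C2CC2)cc1.FC(F)(F)[C:8]#[N:7]>>FC(F)(F)[c:8]1[n:1](-c2ccccc2)[n:4][c:9](C2CC2)[n:7]1`.

The step drawn here, read from left to right, is a 1,3-dipolar cycloaddition of a nitrile imine to a cyano group.

Partner A is `[C:9](#[N+:4][N-:1]c1ccccc1)C1CC1`, which bears N1, N4 and C9, and partner B is `[N:7]#[C:8]C(F)(F)F`, which bears N7 and C8.

Two bonds have to form, C9-N7 and N1-C8. N1 and C9 are the two ends of the chain N1, N4, C9, and they close onto the two atoms of the cyano group. The phenyl group stands on N1, the cyclopropyl group on C9 and the trifluoromethyl group on C8. C9-N4 and N7-C8 are drawn as triple bonds on the left, and on the right both stand in the new ring. The product has a five-membered ring. So the questions are these. How long are the new bonds at the saddle point? Does one of them run ahead of the other? Which pairing of frontier orbitals lies closer? How high is the climb, and where does the step end?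

Take the geometry. The saddle point, with a single imaginary frequency of 256i cm-1, has C9-N7 at 2.27 Å and N1-C8 at 2.16 Å at the transition state. For comparison, the path ends with a C9-N7 distance of 1.37 Å at the product end of the path and an N1-C8 distance of 1.36 Å.

To see how far each bond has come, we need a measure of bonding: bond orders are Wiberg bond orders in the IAO basis and charges are IAO charges, at B3LYP-D3(BJ)/def2-SVP. The saddle point has C9-N7 with a bond order of 0.21 at the transition state and N1-C8 with a bond order of 0.26. The two triple bonds of the drawing stand at C9-N4 with a bond order of 2.14 and N7-C8 with a bond order of 2.61. On average the two forming bonds stand at 18% of their change in bond order. The saddle point is early.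

Now for the timing. N1-C8 and C9-N7 are about equally far along at the transition state. Along the path N1-C8 and C9-N7 change together. The path runs in one stage.

Next, the orbitals of the separate partners. The gap from the HOMO of partner B to the LUMO of partner A at B3LYP-D3(BJ)/def2-SVP, 9.7 eV, is larger than the gap from the HOMO of partner A to the LUMO of partner B at B3LYP-D3(BJ)/def2-SVP, 4.5 eV.

Last come the energies, and here energies are given in electronic energy at ωB97X-D/def2-TZVP//B3LYP-D3(BJ)/def2-SVP in the gas phase and a barrier is counted from the separated molecules, unless something else is named. The climb comes out as a 2.7 kcal/mol barrier above the separated molecules, in electronic energy at ωB97X-D/def2-TZVP//B3LYP-D3(BJ)/def2-SVP in the gas phase. The step ends with a -87.8 kcal/mol reaction energy between the separate, relaxed molecules of the two sides, in electronic energy at ωB97X-D/def2-TZVP//B3LYP-D3(BJ)/def2-SVP in the gas phase.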